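`FC(F)[C:5]#[N+:4][S-:7].C/[N:2]=[CH:6]/CC(F)F`

What does this step build from its two molecules, and where does it stand in its class? The nitrile sulfide carries a difluoromethyl group on C5, with the formal positive charge on N4 and the formal negative charge on S7. The imine carries a methyl group on N2, and C6 bears a hydrogen and a methylene that holds a difluoromethyl group. The reaction as drawn is `FC(F)[C:5]#[N+:4][S-:7].C/[N:2]=[CH:6]/CC(F)F>>C[N:2]1[C:5](C(F)F)=[N:4][S:7][C@@H:6]1CC(F)F`. The step drawn here, read from left to right, is a 1,3-dipolar cycloaddition of a nitrile sulfide to an imine. The product, `C[N:2]1[C:5](C(F)F)=[N:4][S:7][C@@H:6]1CC(F)F`, is one neutral molecule, a five-membered ring holding one sulfur and two nitrogens. Two bonds are new on the product side: C5-N2 joins the nitrile carbon to the imine nitrogen, and S7-C6 joins the sulfur to the imine carbon. No pair of atoms bonded on the left stands apart on the right. C5-N4, a triple bond in the nitrile sulfide, is a double bond in the product, and N2-C6 drops to a single bond. The formal charges on N4 and S7 are gone. N2 is now bonded to three carbons: the methyl carbon, C5 and C6. C6 now bears sulfur, nitrogen, hydrogen and the methylene, and is drawn as a stereocentre of one defined configuration. By reaction energy is meant the difference between the separate, relaxed molecules of the two sides; one set of geometries, optimised at B3LYP-D3(BJ)/def2-SVP, serves both levels; the comparison is of electronic energies in the gas phase. The reaction energy of this step is -50.9 kcal/mol at B3LYP-D3(BJ)/def2-SVP, -45.1 kcal/mol at B3LYP-D3(BJ)/def2-TZVP, a shift of +5.8 kcal/mol. Among the 69 steps counted for this class, the median shift is +5.1 kcal/mol and eight of ten fall between +3.6 kcal/mol and +6.6 kcal/mol; this step, one of those counted, lies inside that span. Given a further step of the class, the reaction energy at B3LYP-D3(BJ)/def2-TZVP is estimated as the one at B3LYP-D3(BJ)/def2-SVP plus 5.1 kcal/mol, give or take 1.5 kcal/mol, that span's farthest reach from its median; the margin tells how well the one level can stand in for the other in this class, not how accurate either is. Applied to this step, the rule turns -50.9 kcal/mol into -45.8 kcal/mol (plus 5.1 kcal/mol); the value computed at B3LYP-D3(BJ)/def2-TZVP is -45.1 kcal/mol; the difference, 0.7 kcal/mol, is inside the margin. On the same geometries the more reliable ωB97M-V/def2-TZVP gives this step a reaction energy of -56.1 kcal/mol.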